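`N[C:5]1=[N:7]C[CH:4]=[C:6]1N`

The two reactants differ in one group, and it stands on C4. In the hydrogen member, `N[C:5]1=[N:7]C[CH:4]=[C:6]1N`, C4 bears a hydrogen atom; in the amino member, `N[C:5]1=[N:7]C[C:4](N)=[C:6]1N`, it bears an amino group. The rest of the five-membered ring, with its amino groups on C5 and C6, is alike in both.

Where does the changed group sit relative to the reacting atoms? The step is `N[C:5]1=[N:7]C[CH:4]=[C:6]1N>>N[C:5]1=[C:6](N)[CH:4]2C[N:7]12` for the one and `N[C:5]1=[N:7]C[C:4](N)=[C:6]1N>>N[C:5]1=[C:6](N)[C:4]2(N)C[N:7]12` for the other. C4-N7 forms across the ring, and a three-membered ring appears in the product, fused to a four-membered one. As drawn, C6-C4 drops to a single bond, C5-C6 rises to a double bond, and C5-N7 drops to a single bond. The varied group therefore stands directly on an atom that receives a new bond.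

What does the exchange on C4 do to the height of the barrier? How far has the new bond come at each transition state, what charge do its two ends carry, and where does each step end? These questions are taken in turn.

A word on conventions comes ahead of the energies: energies are given in electronic energy at ωB97M-V/def2-TZVP//B3LYP-D3(BJ)/def2-SVP in the gas phase, unless something else is named, and a barrier is counted from the minimum at the reactant end of the path. According to the calculation, going from the hydrogen member to the amino member lowers the barrier in electronic energy above the minimum at the reactant end of the path at ωB97M-V/def2-TZVP//B3LYP-D3(BJ)/def2-SVP in the gas phase by 19.5 kcal/mol, from 84.8 kcal/mol to 65.3 kcal/mol.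

The geometries have a level of their own, and it can be asked as well. There the computed values are a barrier for the hydrogen member of 85.9 kcal/mol in electronic energy above the minimum at the reactant end of the path at B3LYP-D3(BJ)/def2-SVP in the gas phase and a barrier for the amino member of 66.4 kcal/mol in electronic energy above the minimum at the reactant end of the path at B3LYP-D3(BJ)/def2-SVP in the gas phase.

Now the transition states, and a second convention: by bond order is meant the Wiberg bond order in the IAO basis, by charge the IAO charge, at B3LYP-D3(BJ)/def2-SVP. The bond that touches the changed atom is C4-N7. In the optimised saddle points, the share of its change in bond order that C4-N7 has made at the transition state of the amino member, 61%, is larger than that at the transition state of the hydrogen member, 51%. As to position along the path, the transition state of the hydrogen member is central, while the transition state of the amino member is late.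

What charge sits on the carbon that bears the varied group? For C4, the charge on C4 at the transition state of the amino member, 0.21 e, is more positive than that at the transition state of the hydrogen member, 0.04 e.

And on the other end of the new bond? For N7, the charge on N7 at the transition state of the hydrogen member, -0.46 e, and that at the transition state of the amino member, -0.47 e, are about the same.

Where does each step end? Between the minima, the reaction energy in electronic energy between the minima at the two ends of the path at ωB97M-V/def2-TZVP//B3LYP-D3(BJ)/def2-SVP in the gas phase for the hydrogen member, 61.0 kcal/mol, is higher than that for the amino member, 59.8 kcal/mol.

Does the progress of the new bond at the transition state go along with the barrier in this pair?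

In this pair the lower barrier in electronic energy above the minimum at the reactant end of the path at ωB97M-V/def2-TZVP//B3LYP-D3(BJ)/def2-SVP in the gas phase goes with the larger share of its change in bond order that C4-N7 has made at the transition state.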